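What the forecaster had to work from was the pair of drawn reactants, `[H]/N=[C:4](\C)[OH:7]` and `C=[C:3]=[O:1]`, the drawn product `[H]/N=[C:4](\C)[O:1][C:3](=C)[OH:7]`, and the list of bonds that change. No geometry, no energy and no population analysis of the transition state was available to it. For naming, partner A is `C=[C:3]=[O:1]`, which bears O1 and C3, and partner B is `[H]/N=[C:4](\C)[OH:7]`, which bears C4 and O7.

The drawn structures alone fix the bookkeeping. The hydroxyl oxygen O7 leaves C4 and ends up on C3, while O1 takes its place on C4. Thus C3-O7 forms, C4-O1 forms and C4-O7 breaks. The four atoms C3, O1, C4 and O7 make up the ring in which the exchange takes place. The hydrogen on O7 stays where it is, and the imine nitrogen and the methyl group on C4 are drawn unchanged on both sides.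

From this the forecaster reasoned toward the two forming bonds in turn. It reasoned that C3 would be a strong electrophile, so that approach of O7 should be easy and C3-O7 should be the more developed contact at the saddle point. The forecaster judged O1 to be a weak nucleophile, and it thought that C4 would already be stabilised by donation from nitrogen and from O7, mistakenly in the case of the imine nitrogen, which draws π density away from C4. The bond C4-O1 was therefore expected to be the longer of the two forming contacts. The forecaster argued that C4-O7 would carry some double-bond character, and it reasoned that giving this up should cost energy and should move the saddle point toward the middle of the path. One developed bond, one trailing bond and one partly cleaved bond would, in the forecaster's view, make a central transition state. As to the height of the barrier, the forecaster reasoned that three bonds would have to reorganise within a small ring that the substituents could do nothing to ease, and it expected no help from a proton transfer in cleaving the carbon-oxygen bond. It expected the cost to be raised on both counts.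

The calculation locates a saddle point with a single imaginary frequency of 535i cm-1, and the path runs in two stages through a single transition state, with no minimum between them. Geometry comes next, one contact at a time. The optimised structure has C3-O7 measuring 1.49 Å at the transition state. On this distance, the forecast of 1.75 Å for C3-O7 is 0.26 Å longer than the calculated value. The other new contact appears as C4-O1 measuring 1.91 Å; the forecast of 1.95 Å for C4-O1 is 0.04 Å longer than the calculated value and counts as a hit. For the bond that is given up, the computed structures show C4-O7 measuring 1.36 Å at the reactant end of the path and C4-O7 measuring 1.75 Å at the transition state.

How far each bond has come is a question for the bond orders, and by bond order is meant the Wiberg bond order in the IAO basis, by charge the IAO charge, at B3LYP-D3(BJ)/def2-SVP. In these terms C3-O7 has made 69% of its change in bond order at the transition state, and C4-O1 has made 32% of its change in bond order. For the departing bond, C4-O7 has made 54% of its change in bond order. Across the set, on average the three forming and breaking bonds stand at 51% of their change in bond order. Regarding the place of the saddle point on the path, the blind forecast that the transition state would be central holds: the saddle point is central.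

The electron count of the two fragments is also available: partner A has taken up 0.28 e of charge at the transition state.

There remains the energy, for which a convention is needed: energies are given in electronic energy at M06-2X/def2-TZVP//B3LYP-D3(BJ)/def2-SVP in the gas phase, unless something else is named, and a barrier is counted from the complex of the two partners. The two ends of the path are separated by a -7.7 kcal/mol reaction energy in electronic energy between the minima at the two ends of the path at M06-2X/def2-TZVP//B3LYP-D3(BJ)/def2-SVP in the gas phase. The climb to the four-membered saddle point comes out as a 55.3 kcal/mol barrier in electronic energy above the complex of the two partners at M06-2X/def2-TZVP//B3LYP-D3(BJ)/def2-SVP in the gas phase. The blind forecast of 38.0 kcal/mol for the barrier in electronic energy above the complex of the two partners at M06-2X/def2-TZVP//B3LYP-D3(BJ)/def2-SVP in the gas phase lies 17.3 kcal/mol under the calculated value.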